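Two molecules go in, and what sits on their reacting atoms can be read straight off the drawing: `[BH3-:8][NH3+:9].C/[CH:5]=[N:4]/c1ccc(OC(F)(F)F)cc1>>[BH2:8][NH2:9].C[CH2:5][NH:4]c1ccc(OC(F)(F)F)cc1`. The step drawn here, read from left to right, is a transfer of two hydrogens from an amine borane to an imine.

In the imine, C5 carries a methyl group and one hydrogen of its own, and a double bond joins it to N4. N4 carries a benzene ring, and that ring has a trifluoromethoxy group on the carbon opposite the one attached to N4. No bond of the ring, the trifluoromethoxy group or the methyl group changes in this step.

The other molecule has boron and nitrogen joined directly by a single bond, with no carbon anywhere in it. B8 carries three hydrogens and a formal negative charge; N9 carries three hydrogens and a formal positive charge. Of those six hydrogens, two take part: H8 on B8 and H9 on N9. The other four stay where they are, two on each atom.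

H8 leaves boron, so B8-H8 breaks, and H8 ends up on carbon, where H8-C5 is a new bond. H9 leaves nitrogen, so H9-N9 breaks, and H9 ends up on the imine nitrogen, where H9-N4 is a new bond. C5-N4 drops to a single bond. The new carbon-hydrogen bond gives C5 a second hydrogen, and with its methyl group it now makes up an ethyl group on N4, which bears a hydrogen of its own. Boron and nitrogen remain joined, each with two hydrogens and neither with a formal charge.

Counted from the separated molecules: electronic energies, gas phase, geometries from B3LYP-D3(BJ)/def2-SVP throughout. 2.4 kcal/mol at B3LYP-D3(BJ)/def2-SVP, 7.0 kcal/mol at B3LYP-D3(BJ)/def2-TZVP: this step's barrier moves by +4.6 kcal/mol between the two. Among the 44 steps of its class computed alike the median move is +4.4 kcal/mol; between +4.1 kcal/mol and +5.1 kcal/mol lie eight of ten: this step lies inside that span. A next step of this class computed alike: its barrier at B3LYP-D3(BJ)/def2-SVP plus the class's median, give or take 0.7 kcal/mol, is what to expect at B3LYP-D3(BJ)/def2-TZVP: it held in eight of ten or more of these steps. For this step too the sum came within the allowance: 6.8 kcal/mol, 0.2 kcal/mol from its barrier at B3LYP-D3(BJ)/def2-TZVP.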